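`CO[C:9](=[CH2:5])[N-:8][N+:4]#[C:3]C`

C3-C5 is the one bond that has to be made, and the drawing has none to break: `CO[C:9](=[CH2:5])[N-:8][N+:4]#[C:3]C>>CO[C:9]1=[N:8][N:4]=[C:3](C)[CH2:5]1`. The step drawn here, read from left to right, is a 1,5-electrocyclisation of an N-vinyl nitrile imine.

What is the molecule on the left? It is an open chain with two formal charges. C9 carries the methoxy group, N8 and the methylene end C5, and a double bond joins C9 to C5. N8 bears the negative charge and is bonded to N4, which bears the positive charge and is triply bonded to C3. C3 carries a methyl group.

What stands on the right? It is a neutral five-membered ring of C9, N8, N4, C3 and C5, in which C5 is a methylene between C3 and C9.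

Which other drawn bonds change? C9-C5 drops to a single bond and N8-C9 rises to a double bond, while C3-N4 goes from triple to double. The two formal charges are gone.

The comparison is of electronic energies in the gas phase; a reaction energy is the difference between the reactant and the product, each at its lowest located minimum; the two levels differ in how the energy is computed, not in the structures: the geometries are those of B3LYP-D3(BJ)/def2-SVP.

From B3LYP/def2-SVP to B3LYP-D3(BJ)/def2-SVP this step's reaction energy goes from -42.1 kcal/mol to -43.3 kcal/mol; that is a shift of -1.2 kcal/mol.

For this class (133 counted steps), the median shift is -1.5 kcal/mol, with eight of ten between -2.1 kcal/mol and -0.7 kcal/mol; this step, one of those counted, lies inside that span.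

As to a further step of the class, the reaction energy at B3LYP-D3(BJ)/def2-SVP is estimated as the one at B3LYP/def2-SVP less 1.5 kcal/mol, with a margin of 0.8 kcal/mol, as far as that span reaches from the median; such a margin covers the move from one level to the other and says nothing of the error left at the second.

This step by the rule: -42.1 kcal/mol less 1.5 kcal/mol comes to -43.6 kcal/mol; the calculation at B3LYP-D3(BJ)/def2-SVP has -43.3 kcal/mol; the difference, 0.3 kcal/mol, is inside the margin. On the same geometries the more reliable ωB97M-V/def2-TZVP gives this step a reaction energy of -54.6 kcal/mol.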